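`CC(=O)/[CH:1]=[N+:2](/C)[O-:6].CS(=O)(=O)/[CH:8]=[CH:9]/C`

The bonds to be made are C1-C8 and O6-C9, in the reaction `CC(=O)/[CH:1]=[N+:2](/C)[O-:6].CS(=O)(=O)/[CH:8]=[CH:9]/C>>CC(=O)[C@@H:1]1[N:2](C)[O:6][C@@H:9](C)[C@@H:8]1S(C)(=O)=O`. As drawn, no bond is lost outright. C1-N2 drops to a single bond, and C8-C9 drops to a single bond. N2-O6 is drawn single on both sides, between a nitrogen with a formal positive charge and an oxygen with a formal negative charge on the left and two neutral atoms on the right.

As drawn, from left to right, this step is a 1,3-dipolar cycloaddition of a nitrone to an alkene.

The nitrone `CC(=O)/[CH:1]=[N+:2](/C)[O-:6]` has one hydrogen and an acetyl group on C1, and a methyl group on N2 besides O6. The alkene `CS(=O)(=O)/[CH:8]=[CH:9]/C` carries the methylsulfonyl group on C8 and a methyl group on C9. The product `CC(=O)[C@H:1]1[C@@H:8](S(C)(=O)=O)[C@H:9](C)[O:6][N:2]1C` has a five-membered ring and no formal charge. Going round that ring one meets C1, N2, O6, C9 and C8, with the acetyl group still on C1, the methyl group still on N2, the methylsulfonyl group still on C8 and the other methyl group still on C9.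

The setting, unless another is named: electronic energy, B3LYP-D3(BJ)/def2-SVP, the gas phase, with a barrier measured from the complex of the two partners. Bond orders are Wiberg bond orders in the IAO basis. The atoms to watch are C1 and C8, and O6 and C9. 25% into the stretch of the path in which the bonds change, the electronic energy at B3LYP-D3(BJ)/def2-SVP in the gas phase stands at 11.4 kcal/mol above the complex of the two partners; C1-C8 is 2.63 Å long (bond order 0.11), O6-C9 is 2.29 Å long (0.15).

Where does the transition state lie? The transition state comes at 51% of the stretch of the path in which the bonds change. In the optimised structure at that point, the reacting atoms form a ring of five atoms; the shape is exo, with the methylsulfonyl group as the reference group, and s-trans at the carbonyl group on C1.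

How high does it stand? The calculation gives a barrier that comes to 15.6 kcal/mol in electronic energy above the complex of the two partners at B3LYP-D3(BJ)/def2-SVP in the gas phase. Beside it stands a barrier that comes to 19.8 kcal/mol in electronic energy above the complex of the two partners at ωB97M-V/def2-TZVP//B3LYP-D3(BJ)/def2-SVP in the gas phase.

How far have the two forming bonds come at that point? Early or late is judged here by the bond orders: on average the two forming bonds have come 38% of their way at the transition state (early under 40%, late over 60%), which makes it early; the place on the way, in per cent of the stretch, is a second measure. The path runs in one stage.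

C1-C8 and O6-C9 are again the bonds to look at. 77% into the stretch of the path in which the bonds change, the electronic energy at B3LYP-D3(BJ)/def2-SVP in the gas phase stands at 6.9 kcal/mol above the complex of the two partners; C1-C8 is 2.00 Å long (bond order 0.66), O6-C9 is 1.71 Å long (0.72). The path goes on beyond the point at 77% of that stretch: the energy there is still 28.0 kcal/mol above the minimum at the product end of the path. The step as a whole has a -21.1 kcal/mol reaction energy in electronic energy between the minima at the two ends of the path at B3LYP-D3(BJ)/def2-SVP in the gas phase.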